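`C[C:4]#[N+:7][CH2-:6].C[C:5]#[C:3]c1ccc(F)cc1`

Two bonds have to be made, C4-C5 and C6-C3, in `C[C:4]#[N+:7][CH2-:6].C[C:5]#[C:3]c1ccc(F)cc1>>C[C:4]1=[N:7][CH2:6][C:3](c2ccc(F)cc2)=[C:5]1C`. The step drawn here, read from left to right, is a 1,3-dipolar cycloaddition of a nitrile ylide to an alkyne. The nitrile ylide `C[C:4]#[N+:7][CH2-:6]` has a methyl group on C4, a triple bond from C4 to N7, a formal positive charge on N7 and a formal negative charge on the methylene end C6. The alkyne `C[C:5]#[C:3]c1ccc(F)cc1` has its triple bond between C5 and C3, with a methyl group on C5 and a para-fluorophenyl group on C3. The new bond C4-C5 links the two carbons that bear methyl groups, and the new bond C6-C3 links the methylene end to the carbon that bears the aryl group. The product `C[C:4]1=[N:7][CH2:6][C:3](c2ccc(F)cc2)=[C:5]1C` is a five-membered ring of C4, N7, C6, C3 and C5, with no formal charge on any atom. Its link from C4 to N7 is drawn double, and C5-C3 is drawn double as well. As its zero a barrier has the separated molecules; a solvent model enters by single points alone, on the geometries optimised in the gas phase; the barriers told here are electronic energies, all at B3LYP-D3(BJ)/def2-SVP. The barrier of this step is 7.0 kcal/mol in the gas phase, 8.3 kcal/mol in a conductor-like polarizable continuum model of acetonitrile: the change of medium shifts the barrier by +1.3 kcal/mol. Among the steps counted for the class, 305 in all, eight of ten shifts lie from +1.1 kcal/mol to +2.6 kcal/mol, around a median of +1.8 kcal/mol; this step, itself counted, lies within that span. When a further step of the class is taken up, add 1.8 kcal/mol to its barrier in the gas phase to estimate the one in the conductor-like model of acetonitrile, plus or minus 0.8 kcal/mol (so far does the span reach from its median); the margin is on the shift alone, not on how true the continuum model is. For the step at hand, 7.0 kcal/mol plus 1.8 kcal/mol gives 8.8 kcal/mol, and the calculation in the conductor-like model of acetonitrile has 8.3 kcal/mol, and that leaves 0.5 kcal/mol, inside the margin; without the 1.8 kcal/mol of the rule the gap is 1.3 kcal/mol.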